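`[CH:5]#[N+:6][S-:7].C[C:1](c1cccnc1)=[CH2:2]`

Two bonds have to be made, C5-C1 and S7-C2. Nothing breaks outright: C1-C2 drops to a single bond, and C5-N6, drawn triple on the left of the reaction, is drawn double on the right. The reaction as drawn is `[CH:5]#[N+:6][S-:7].C[C:1](c1cccnc1)=[CH2:2]>>C[C@:1]1(c2cccnc2)[CH:5]=[N:6][S:7][CH2:2]1`. As drawn, from left to right, this step is a 1,3-dipolar cycloaddition of a nitrile sulfide to an alkene.

One partner, `[CH:5]#[N+:6][S-:7]`, is a chain of three heavy atoms. C5 carries one hydrogen, N6 stands in the middle with a formal positive charge, and S7 stands at the other end with a formal negative charge. The other partner, `[CH2:2]=[C:1](C)c1cccnc1`, has its double bond between C1 and C2. C1 bears a methyl group and a pyridine ring, and C2 is a methylene end with its two hydrogens. The two ends of the chain go to the two ends of the double bond: C5 to C1, and S7 to C2.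

The product, `C[C@:1]1(c2cccnc2)[CH:5]=[N:6][S:7][CH2:2]1`, holds a new five-membered ring and carries no formal charges. In it C1 holds four groups: the methyl group, the pyridine ring, C5 and C2.

Following the path calls for two conventions. Barriers are counted from the complex of the two partners; unless something else is named they are given in electronic energy, in the gas phase, at B3LYP-D3(BJ)/def2-SVP. Bond orders are Wiberg bond orders in the IAO basis.

The atoms to watch are C5 with C1, and S7 with C2. 4% into the stretch of the path in which the bonds change, the electronic energy at B3LYP-D3(BJ)/def2-SVP in the gas phase stands at 7.4 kcal/mol above the complex of the two partners; C5-C1 is 2.67 Å long (bond order 0.05), S7-C2 is 2.93 Å long (0.08).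

Where does the transition state lie? The transition state comes at 35% of the stretch of the path in which the bonds change.

How high does it stand? The calculation puts the climb at a 12.7 kcal/mol barrier in electronic energy above the complex of the two partners at B3LYP-D3(BJ)/def2-SVP in the gas phase. Beside it stands a 15.8 kcal/mol barrier in electronic energy above the complex of the two partners at ωB97M-V/def2-TZVP//B3LYP-D3(BJ)/def2-SVP in the gas phase.

How far have the bond changes come at the transition state? Judged by how far the bond changes have come, the transition state is early. The path has a single stage.

The same two pairs of atoms, C5 with C1 and S7 with C2, are the place to look once more on the other side of the transition state. 48% into the stretch of the path in which the bonds change, the electronic energy at B3LYP-D3(BJ)/def2-SVP in the gas phase stands at 10.5 kcal/mol above the complex of the two partners; C5-C1 is 2.05 Å long (bond order 0.47), S7-C2 is 2.61 Å long (0.47). The point at 48% of that stretch is not the path's end: its energy stands 44.5 kcal/mol above the minimum at the product end of the path. The step has a -34.0 kcal/mol reaction energy in electronic energy between the minima at the two ends of the path at B3LYP-D3(BJ)/def2-SVP in the gas phase. B3LYP-D3(BJ)/def2-SVP puts this step's reaction energy too high: on the same geometries ωB97M-V/def2-TZVP gives -43.2 kcal/mol.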